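`O=C(N[C@H]1CC[C:7]1=[O:9])OCc1ccccc1.[FeH2:1]<-1<-2(<-[NH:8](CC[P:6]2(C)C)CC[P:3]1(C)C)<-[C-]#[O+]`

The groups next to Fe1 come first, and we put the iron dihydride and its partner, a cyclobutanone bearing a benzyl carbamate on the ring carbon beside C7, on the board: `O=C(N[C@H]1CC[C:7]1=[O:9])OCc1ccccc1.[FeH2:1]<-1<-2(<-[NH:8](CC[P:6]2(C)C)CC[P:3]1(C)C)<-[C-]#[O+]>>[FeH+:1]<-1<-2(<-[NH:8](CC[P:6]2(C)C)CC[P:3]1(C)C)<-[C-]#[O+].O=C(N[C@H]1CC[C@@H:7]1[O-:9])OCc1ccccc1`

The ligands on Fe1 at the start include carbon monoxide and an amine pincer with two dimethylphosphino arms. We also read hydrides H1a and H1b on Fe1, and H8 on N8. In the drawing an arrow marks a bond for which the ligand gives both electrons. The change drawn is a hydride transfer from iron to a carbonyl carbon, which gives an ion pair. By the drawing, C7-H1a forms, and Fe1-H1a breaks. This is one step of the cycle, from a complex taken as already formed. The two molecules form a single complex at the start. The origin of both geometries and energies is OrbMol v2, which is a neural network potential. The complex was taken as a singlet throughout.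

The forecaster had the drawing, the kind of step, the method and a note on the starting form, and no number. The forecaster took the metal for a low-spin ferrous centre and judged H1a, opposite a strong donor, labilised and very nucleophilic, with the phosphine arms and the amine outweighing the pull of carbon monoxide. The proton H8 beside H1a seemed placed to stabilise the developing charge on O9 by hydrogen bonding, in a classic outer-sphere arrangement. The forecaster judged the carbonyl carbon C7 unusually electrophilic, as the cyclobutanone ring gained relief of angle strain on turning tetrahedral and the carbamate added an inductive pull. From those features it expected a low barrier and an early-to-central saddle point. It reasoned that charge separation in the gas phase counted against the step, yet that a tight ion pair, with O9 near H8 and the cationic iron, recovered most of that cost. The forecaster settled on a step near thermoneutral and slightly uphill, with the iron-hydride bond stretching only a little and the forming bond still long at the saddle point.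

Now we turn to the computed step and take the energies first. OrbMol v2 approximates ωB97M-V/def2-TZVPD, and a small network trained at that level on like steps corrected its electronic energies. Zero-point energy is not part of the electronic energies, and a hydrogen moves in this step. Gas-phase electronic energy is meant, counted from the first minimum. We find a barrier of 5.0 kcal/mol. The start is one located arrangement of the partners, in one conformer, which need not be the lowest. For the barrier the forecast came to 9.0 kcal/mol, 4.0 kcal/mol too high. The second minimum sits 2.2 kcal/mol above the first. The guess of 2.0 kcal/mol for the end minus the start ended up 0.2 kcal/mol too low. The profile also holds an activation barrier of 2.8 kcal/mol for the way back. One barrier of the step, forward or back, is near the error of the method.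

We take the atoms of the transfer next: H1a, C7 and Fe1. C7-H1a stands at 1.62 Å at the saddle. The guess for C7-H1a in the transition state, 1.60 Å, ended up 0.02 Å too short. At the transition state Fe1-H1a stands at 1.65 Å. For Fe1-H1a in the transition state the guess stood at 1.67 Å, 0.02 Å too long. We move on to the amine proton and the carbonyl oxygen. O9···H8 stands at 1.95 Å at the saddle, and N8-H8 measures 1.02 Å at the saddle point. At the saddle point O9-C7 stands at 1.23 Å. The remaining ligands complete our picture of the metal. Fe1-H1b is 1.54 Å in the transition state, and Fe1-N8 is 2.08 Å at the saddle point. Fe1-P3 is 2.17 Å in the transition state, and Fe1-P6 is 2.20 Å in the transition structure. No bond lengths are given for the start and the end, as too few were checked. We finish with the end of the step, where C7 carries the former H1a and O9 carries the negative charge. At the end H8 is still on N8 and holds O9, and the two ions lie together as a pair. The drawing omits it, but at the end H1a is still held by Fe1 as well.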